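The question: how high is the barrier of this step, and how does the figure vary with the kind of energy and the starting point of the count?

In `c1ccc(S[C:2]([CH:9]=[CH2:5])=[CH2:8])cc1` a sulfur atom bearing a phenyl ring sits on C2; C2 also carries the methylene end C8 and C9, which is joined to the methylene end C5. In `FC[CH:6]=[O:1]` a fluoromethyl group sits on the carbonyl carbon C6, which is double-bonded to O1. The reaction as drawn is `c1ccc(S[C:2]([CH:9]=[CH2:5])=[CH2:8])cc1.FC[CH:6]=[O:1]>>FC[C@@H:6]1[CH2:8][C:2](Sc2ccccc2)=[CH:9][CH2:5][O:1]1`. C8-C6 forms and C5-O1 forms; C2-C9 rises to a double bond, while C8-C2, C9-C5 and C6-O1 each drop to a single bond. The product holds a six-membered ring of C6, C8, C2, C9, C5 and O1.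

The step drawn here, read from left to right, is a hetero-Diels-Alder reaction of a diene with a heterodienophile.

The forecaster pictured the sulfur as a pi donor and the aldehyde as electron-poor. It still expected the carbonyl group to be a poorer partner than an alkene because of a strong carbon-oxygen pi bond and a worse orbital match. It thought that turning the diene into its cisoid form would add to the barrier. For the overall energy change, the forecaster reasoned that two pi bonds would be traded for two new single bonds. It expected the loss of the strong carbon-oxygen pi bond to reduce the energy released, compared with an all-carbon case.

The setting, unless another is named: electronic energy, ωB97M-V/def2-TZVP//B3LYP-D3(BJ)/def2-SVP, the gas phase, with a barrier measured from the separated molecules. The calculation arrives at a 17.8 kcal/mol barrier at ωB97M-V/def2-TZVP//B3LYP-D3(BJ)/def2-SVP in the gas phase, in electronic energy, above the separated molecules. The blind forecast of 23.0 kcal/mol for the barrier in electronic energy above the separated molecules at ωB97M-V/def2-TZVP//B3LYP-D3(BJ)/def2-SVP in the gas phase lies 5.2 kcal/mol over the calculated value.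

Zero-point energy is the energy of vibration that every molecule retains in its lowest vibrational state. With this term included, the saddle point stands at a 20.2 kcal/mol barrier at ωB97M-V/def2-TZVP//B3LYP-D3(BJ)/def2-SVP in the gas phase, in electronic energy with zero-point energy, above the separated molecules. Enthalpy comes next, with a 19.2 kcal/mol barrier at ωB97M-V/def2-TZVP//B3LYP-D3(BJ)/def2-SVP in the gas phase, in enthalpy, above the separated molecules. Free energy brings a 33.9 kcal/mol barrier at ωB97M-V/def2-TZVP//B3LYP-D3(BJ)/def2-SVP in the gas phase, in free energy (harmonic, 1 atm), above the separated molecules. The treatment of low modes yields a 34.3 kcal/mol barrier at ωB97M-V/def2-TZVP//B3LYP-D3(BJ)/def2-SVP in the gas phase, in free energy (low modes after Grimme, 1 atm), above the separated molecules. With the standard state changed, the harmonic treatment gives a 32.0 kcal/mol barrier at ωB97M-V/def2-TZVP//B3LYP-D3(BJ)/def2-SVP in the gas phase, in free energy (harmonic, 1 M), above the separated molecules, and the low-mode treatment gives a 32.4 kcal/mol barrier at ωB97M-V/def2-TZVP//B3LYP-D3(BJ)/def2-SVP in the gas phase, in free energy (low modes after Grimme, 1 M), above the separated molecules.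

Every figure up to here counts from the separated molecules. The other starting point is the minimum at the reactant end of the path, where the two partners form a complex. From that complex the calculation reports a 22.6 kcal/mol barrier at ωB97M-V/def2-TZVP//B3LYP-D3(BJ)/def2-SVP in the gas phase, in electronic energy, above the complex of the two partners. The low-mode free energy from the same zero stands at a 26.4 kcal/mol barrier at ωB97M-V/def2-TZVP//B3LYP-D3(BJ)/def2-SVP in the gas phase, in free energy (low modes after Grimme, 1 M), above the complex of the two partners. Counted from the complex of the two partners the barrier in electronic energy at B3LYP-D3(BJ)/def2-SVP in the gas phase is 7.7 kcal/mol higher than counted from the separated molecules. One caution: in a basis of this size each partner borrows the other's basis functions once the two are close, which lowers the complex and the transition state by a few kcal/mol against the separated molecules (basis-set superposition).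

The step leads to a reaction energy of -31.7 kcal/mol at ωB97M-V/def2-TZVP//B3LYP-D3(BJ)/def2-SVP in the gas phase, in electronic energy, between the separate, relaxed molecules of the two sides. The path itself has a reaction energy of -21.9 kcal/mol at ωB97M-V/def2-TZVP//B3LYP-D3(BJ)/def2-SVP in the gas phase, in electronic energy, between the minima at the two ends of the path. The blind forecast of -20.0 kcal/mol for the reaction energy in electronic energy between the separate, relaxed molecules of the two sides at ωB97M-V/def2-TZVP//B3LYP-D3(BJ)/def2-SVP in the gas phase lies 11.7 kcal/mol over the calculated value.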